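The forecaster thought first of the electronic character of the two molecules. They meet in `C[c:6]1oc(=O)[cH:9][cH:4][cH:8]1.CC(=O)[C:2]#[CH:1]>>CC(=O)[C:2]1=[CH:1][C@:6]2(C)OC(=O)[C@H:9]1[CH:4]=[CH:8]2`. The step drawn here, read from left to right, is a Diels-Alder reaction of a 2-pyrone with an alkyne. Partner A is `C[c:6]1[cH:8][cH:4][cH:9]c(=O)o1`, which bears C4, C6, C8 and C9, and partner B is `[CH:1]#[C:2]C(C)=O`, which bears C1 and C2. Partner A is a six-membered lactone ring. Its methyl group stands on C6, next to the ring oxygen, and C9 stands next to the carbonyl carbon. Partner B carries an acetyl group on C2, and C1 is its terminal carbon with one hydrogen.

The forecaster reasoned that the ring oxygen would donate into the diene system and make C6 the nucleophilic end, which was a mistake, since that donation makes the far end, C9, the nucleophilic one. It reasoned, also mistakenly, that C9 would be the poorer donor because of the neighbouring lactone carbonyl, which in fact makes C6 the electron-poor end. The forecaster expected C1 to be the most electrophilic carbon of the alkyne. On this account the pairing of C6 with C1 should be the natural one, and that bond should run ahead. The contact between C9 and C2 was expected to lag and to stay noticeably longer at the transition state. Distances for both bonds were guessed on that reasoning.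

The forecaster thought that partner A would be a reluctant reactant because it would sacrifice ring stabilisation on reacting. It assumed that an alkyne would react slower than an alkene. It expected the conjugated ketone to activate the alkyne well and the methyl group on C6 to raise the donor ability slightly. From these considerations it inferred a figure for the barrier above the complex of the two partners. It judged the transition state early because both bonds should still be long and the ring should be only partly distorted.

The drawn structures fix the bookkeeping. C9-C2 and C6-C1 form, C4-C8 rises to a double bond, and C9-C4 and C8-C6 drop to single bonds. C2-C1 goes from a triple to a double bond, and the product is a bicycle with the lactone as a bridge. In the calculation, along the path the bonds change in one stage. The product supplies the yardstick for the two new bonds, with C9-C2 at 1.53 Å at the product end of the path and C6-C1 at 1.52 Å.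

Turning to the saddle point, the optimised structure has C6-C1 at 2.08 Å at the transition state. The forecast of 2.15 Å for C6-C1 came out 0.07 Å too long, which counts as a hit. The other new bond stands at C9-C2 at 2.34 Å. The forecast of 2.55 Å for C9-C2 came out 0.21 Å too long.

The charges are IAO charges and the bond orders are of Wiberg's kind, in the IAO basis, at B3LYP-D3(BJ)/def2-SVP. In the ring of partner A, the optimised saddle point carries a C4-C8 bond order of 1.47 at the transition state, a C9-C4 bond order of 1.41 and a C8-C6 bond order of 1.30. The alkyne unit of partner B has a C2-C1 bond order of 2.40. How far have the two new bonds come? C6-C1 has made 41% of its change in bond order, and C9-C2 has made 27% of its change in bond order. The two forming bonds have made 34% of their change in bond order on average, alongside a synchronicity of 0.80 at the transition state. The blind forecast that the transition state would be early holds: the transition state is early.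

Charge and orbitals come next. Partner A has given up 0.08 e of charge at the transition state, and partner B has taken up 0.08 e of charge at the transition state. For the frontier orbitals, the gap from the HOMO of partner B to the LUMO of partner A at B3LYP-D3(BJ)/def2-SVP, 5.7 eV, is larger than the gap from the HOMO of partner A to the LUMO of partner B at B3LYP-D3(BJ)/def2-SVP, 4.7 eV.

What follows is electronic energy at PBE0-D3(BJ)/def2-SVP on geometries from B3LYP-D3(BJ)/def2-SVP in the gas phase wherever nothing else is named, with each barrier counted from the complex of the two partners. Over the whole step the calculation gives a -42.1 kcal/mol reaction energy in electronic energy between the minima at the two ends of the path at PBE0-D3(BJ)/def2-SVP//B3LYP-D3(BJ)/def2-SVP in the gas phase. Bringing the two molecules into their saddle-point shapes has a price: the electronic distortion energy of partner B at B3LYP-D3(BJ)/def2-SVP in the gas phase, 12.6 kcal/mol, is smaller than that of partner A, 21.3 kcal/mol. Against that stands an electronic interaction energy of -18.9 kcal/mol between the two distorted partners at the transition state at B3LYP-D3(BJ)/def2-SVP in the gas phase. The climb itself remains. With the saddle point and the minima on both sides kept as optimised at B3LYP-D3(BJ)/def2-SVP, the barrier in electronic energy above the complex of the two partners in the gas phase comes to 22.6 kcal/mol at B3LYP-D3(BJ)/def2-SVP, 24.1 kcal/mol at B3LYP-D3(BJ)/def2-TZVP, 25.0 kcal/mol at ωB97M-V/def2-TZVP, 26.7 kcal/mol at ωB97X-D/6-311+G(d,p) and 19.3 kcal/mol at PBE0-D3(BJ)/def2-SVP. The blind forecast of 22.0 kcal/mol for the barrier in electronic energy above the complex of the two partners at PBE0-D3(BJ)/def2-SVP//B3LYP-D3(BJ)/def2-SVP in the gas phase came out 2.7 kcal/mol too high.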